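Acetyl member: `C/[N+:9]([CH2-:3])=[CH:4]\[C:5](C)=O.Br[C:6]#[CH:8]>>C[N:9]1[CH2:3][CH:8]=[C:6](Br)[C@@H:4]1[C:5](C)=O`. 4-nitrophenyl member: `C/[N+:9]([CH2-:3])=[CH:4]\c1ccc([N+](=O)[O-])cc1.Br[C:6]#[CH:8]>>C[N:9]1[CH2:3][CH:8]=[C:6](Br)[C@H:4]1c1ccc([N+](=O)[O-])cc1`. Taken from left to right as drawn, each of the two reactions is a 1,3-dipolar cycloaddition of an azomethine ylide to an alkyne.

Both left-hand sides hold the same alkyne, with bromine on C6 and hydrogen on C8, and an ylide in which N9 carries a methyl group and is bonded to the methylene end C3 and to C4, which bears one hydrogen and the varied group. N9 has a positive formal charge and C3 a negative one. Both right-hand sides hold an uncharged ring of five atoms: N9, C3, C8, C6 and C4. Two bonds are new there: C4-C6 forms and C3-C8 forms. No pair of atoms bonded on the left-hand side stands apart on the right-hand side. C6-C8 is triple on the left-hand side and double on the right-hand side, and C4-N9 is double on the left-hand side and single on the right-hand side. The changed group is the one on C4: an acetyl group in the acetyl member, bonded through its carbonyl carbon C5, and a 4-nitrophenyl group in the 4-nitrophenyl member, bonded through a ring carbon. On each side of both reactions this group stands directly on C4, an atom whose bonds change: at the end of the double bond to N9 on the left-hand side, and beside the new bond to C6 on the right-hand side. The nitro group stands on the ring carbon para to that point of attachment.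

Right-hand side less left-hand side, taken between the separate, relaxed molecules of the two sides: that is either member's reaction energy; lower means further towards the negative; at 1.0 kcal/mol or less apart, two reaction energies are too close to call; structures are not part of the comparison: reactants and products are those optimised at B3LYP-D3(BJ)/def2-SVP for both levels; the reaction energies compared are electronic ones, for the gas phase. For the reaction energy at B3LYP-D3(BJ)/def2-SVP the calculation returns -77.5 kcal/mol for the acetyl member and -87.5 kcal/mol for the 4-nitrophenyl member: a difference of 10.0 kcal/mol, and the 4-nitrophenyl member lies lower. At ωB97M-V/def2-TZVP, -81.7 kcal/mol is computed as the reaction energy of the acetyl member, -93.9 kcal/mol as that of the 4-nitrophenyl member; the two differ by 12.2 kcal/mol, with the 4-nitrophenyl member the lower. The difference, the 4-nitrophenyl member's reaction energy less the acetyl member's, is itself a reaction energy: that of a formal exchange, the 4-nitrophenyl member's reaction run forwards and the acetyl member's run backwards. The step from B3LYP-D3(BJ)/def2-SVP to ωB97M-V/def2-TZVP changes the reaction energy of the acetyl member by -4.2 kcal/mol and that of the 4-nitrophenyl member by -6.4 kcal/mol: the difference goes from -10.0 kcal/mol to -12.2 kcal/mol, a change of 2.2 kcal/mol. From 582 reactions of this class 876 pairs were formed and counted: 0.9 kcal/mol is the median size of a difference's change, 3.6 kcal/mol that of a reaction energy's shift; in eight pairs out of ten the change is 2.0 kcal/mol or less; ranking is possible at B3LYP-D3(BJ)/def2-SVP for 763 pairs: at ωB97M-V/def2-TZVP the ranking comes out the same in 737, opposite in 1, too close to call in 25; this pair was itself counted for the class. Given a further pair from this class, the difference at ωB97M-V/def2-TZVP can be put equal to the one at B3LYP-D3(BJ)/def2-SVP, a rule that is off by 2.0 kcal/mol or less eight times out of ten; in 737 of the 763 ranked pairs the lower member stays the same; single reaction energies are shifted at least twice as much, 3.6 kcal/mol against 0.9 kcal/mol in the median; agreement between the two settings is counted; the accuracy of either level is a separate matter. Held against that rule, this pair's difference changes by 2.2 kcal/mol, outside the rule's 2.0 kcal/mol; and the 4-nitrophenyl member keeps the lower reaction energy from B3LYP-D3(BJ)/def2-SVP to ωB97M-V/def2-TZVP.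

How often such an estimate holds was counted on some computed cases of the class; for further cases it may hold less often.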